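`C[C:4](C[N:3](C)[CH:6]=O)=[CH2:8]`

Four atoms make up the ring in which the bonds change: N3, C4, C8 and C6. In the reactant `C[C:4](C[N:3](C)[CH:6]=O)=[CH2:8]` the formyl carbon C6 is bonded to N3, and C4 and C8 share the double bond of the methallyl group. In the product `C[C:4]1([CH2:8][CH:6]=O)C[N:3]1C` the formyl group stands on C8, and N3 is bonded to C4 in a three-membered ring. Two bonds form, C6-C8 and N3-C4, and one breaks, N3-C6. The double bond C4-C8 drops to a single bond.

The second reactant, `[CH2:8]=[C:4](C)C[NH:3][CH:6]=O`, gives `C[C@:4]1([CH2:8][CH:6]=O)C[NH:3]1` by the same set of changes. The one difference is the group on N3: methyl in one member, hydrogen in the other. N3 is itself a reacting atom. It takes up one bond and gives up another. What does the swap do to the barrier? Which of the three bonds has come further at each saddle point? What charge does N3 carry there?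

A word on conventions before any energy: unless something else is named, an energy here is an electronic energy at B3LYP-D3/TZVP in the gas phase, and a barrier is counted from the reactant as the data set optimised it on its own. The energies are the RGD1 data set's own, at B3LYP-D3/TZVP; the set assigned each saddle point to its reaction with a trained classifier and reports no path followed from any of them at a DFT level; bond orders and charges are ours, at B3LYP-D3(BJ)/def2-SVP on the data set's geometries.

For the barrier the calculation gives a plain result: from the hydrogen member to the methyl member the barrier in electronic energy at B3LYP-D3/TZVP in the gas phase (above the reactant as the data set optimised it on its own) goes down by 2.8 kcal/mol, from 73.2 kcal/mol to 70.4 kcal/mol.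

Now the two saddle points, with one more convention: charges are IAO charges and bond orders are Wiberg bond orders in the IAO basis, at B3LYP-D3(BJ)/def2-SVP on the data set's geometries. The varied group stands on N3. The bonds to ask about are the two at N3, each set against the carbon-carbon bond. For the methyl compound the calculation finds that C6-C8 is further along than N3-C6 at the transition state of the methyl member, and at the transition state of the methyl member, C6-C8 is further along than N3-C4. For the hydrogen compound it finds that at the transition state of the hydrogen member, C6-C8 is further along than N3-C6, and at the transition state of the hydrogen member, N3-C4 is less advanced than C6-C8.

How is the saddle point placed between the two sides? By the computed bond orders, the transition state is central in both members. Several other quantities can be set side by side, and here the calculation finds that the two members are about the same in the mean share of their change in bond order that the three forming and breaking bonds have made, the charge on C6, the charge on C4, the charge on C8 and the synchronicity, all at the transition state.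

The charge on the nitrogen is a separate matter: the charge on N3 at the transition state of the methyl member, -0.17 e, is more positive than that at the transition state of the hydrogen member, -0.33 e.

What remains is the energy of the aziridine product, and there the calculation finds that the reaction energy in electronic energy at B3LYP-D3/TZVP in the gas phase (between the molecules of the two sides, each as the data set optimised it on its own) for the hydrogen member, 29.8 kcal/mol, is lower than that for the methyl member, 31.8 kcal/mol.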